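`CC(C)(Cl)[C:8]#[CH:2].C[S:4][OH:3]>>CC(C)(Cl)/[CH:8]=[CH:2]/[S@:4](C)=[O:3]`

`CC(C)(c1cccc(Cl)c1)[C:8]#[CH:2].C[S:4][OH:3]>>CC(C)(c1cccc(Cl)c1)/[CH:8]=[CH:2]/[S@:4](C)=[O:3]`

The two reactions shown share their class: either one, taken from left to right as drawn, is a syn addition of a sulfenic acid to an alkyne over five centres, giving the vinyl sulfoxide.

The single change between the two structures is one group: the chloro member carries a chlorine atom where the 3-chlorophenyl member carries a 3-chlorophenyl group. On the left-hand side of each reaction stand two molecules. One is a terminal alkyne with the triple bond C8-C2; C2 carries a hydrogen atom, and C8 is bonded to a carbon that bears two methyl groups and the changed group. The other is the sulfenic acid, in which a methyl group and O3 are bonded to S4, and H3 is bonded to O3. On the right-hand side of each reaction stands one molecule, the vinyl sulfoxide. The bond changes are alike in the two reactions. The right-hand side has two bonds that the left-hand side lacks: C8-H3 and C2-S4. The bond O3-H3 is gone. C8-C2, triple on the left-hand side, is drawn double on the right-hand side, and the sulfur-oxygen bond, single on the left-hand side, is also drawn double there. The changed group stands on no atom whose bonds change. On each side it is attached to the carbon next to C8, so one carbon separates it from C8.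

The four numbers rest on the structures optimised in the gas phase; the reaction energies compared are electronic ones, from the single level B3LYP-D3(BJ)/def2-SVP; lower means further towards the negative; at 1.0 kcal/mol or less apart, two reaction energies are too close to call; right-hand side less left-hand side, taken between the separate, relaxed molecules of the two sides: that is either member's reaction energy. Taken in the gas phase, the reaction energy is -28.5 kcal/mol in the chloro member's case and -26.5 kcal/mol in the 3-chlorophenyl member's; the chloro member's reaction energy is the lower of the two, by 2.0 kcal/mol. For the reaction energy in a conductor-like polarizable continuum model of acetonitrile the calculation returns -27.8 kcal/mol for the chloro member and -26.7 kcal/mol for the 3-chlorophenyl member; the two differ by 1.1 kcal/mol, with the chloro member the lower. The 3-chlorophenyl member's reaction energy less the chloro member's equals the energy of an exchange on paper, in which the 3-chlorophenyl member's reaction runs forwards and the chloro member's backwards. Putting the conductor-like model of acetonitrile in place of the gas phase shifts the chloro member's reaction energy by +0.7 kcal/mol and the 3-chlorophenyl member's by -0.2 kcal/mol: the difference goes from +2.0 kcal/mol to +1.1 kcal/mol, a change of 0.9 kcal/mol. The count for this class covers 217 pairs built from 172 reactions: a reaction energy shifts by 0.7 kcal/mol in the median, a difference by 0.5 kcal/mol (sizes only); eight in ten differences change by 0.9 kcal/mol at most; ranking is possible in the gas phase for 144 pairs: in the conductor-like model of acetonitrile the ranking comes out the same in 133, opposite in none, too close to call in 11; this pair was itself counted. Looking ahead to the next pair of this class, estimate the difference in the conductor-like model of acetonitrile by the one in the gas phase; eight times out of ten the two lie within 0.9 kcal/mol; the lower member stays the lower in 133 of 144 pairs that can be ranked; the 0.5 kcal/mol of a difference compares with 0.7 kcal/mol for a reaction energy on its own: larger, though not double; the accuracy of the continuum model is not what these counts test. Held against that rule, this pair's difference changes by 0.9 kcal/mol, within the rule's 0.9 kcal/mol; the ranking is the same both times: the chloro member lies lower in the gas phase and in the conductor-like model of acetonitrile.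

How often such an estimate holds was counted on some computed cases of the class; for further cases it may hold less often.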